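Which bonds change in the step `O=[C:7]=[CH2:9].FC[C:8]#[CH:3]>>O=[C:7]1[CH2:9][C:8](CF)=[CH:3]1`, and what margin does a further step of its class need? C7 of the ketene `[CH2:9]=[C:7]=O` carries the oxygen and is doubly bonded to C9, a methylene end with two hydrogens. In the alkyne `[CH:3]#[C:8]CF`, C8 bears the fluoromethyl group, C3 bears one hydrogen, and a triple bond joins the two carbons. The right side of the drawing is `O=[C:7]1[CH:3]=[C:8](CF)[CH2:9]1`. As drawn, from left to right, this step is a [2+2] cycloaddition of a ketene with an alkyne to a cyclobutenone. On the product side, C9-C8 and C7-C3 are the two new bonds, and they close a four-membered ring of C7, C9, C8 and C3. The methylene carbon C9 is bonded to the alkyne carbon that bears the fluoromethyl group, and the carbonyl carbon C7 to the alkyne carbon that bears hydrogen. No pair of atoms loses its bond outright. C9-C7 drops to a single bond. C3-C8, triple in the alkyne, is a double bond in the ring. The two levels differ in how the energy is computed, not in the structures: the geometries are those of B3LYP-D3(BJ)/def2-SVP; a reaction energy is the difference between the separate, relaxed molecules of the two sides; electronic energies in the gas phase are used throughout. At B3LYP/def2-SVP this step's reaction energy is -40.6 kcal/mol; at B3LYP-D3(BJ)/def2-SVP it is -44.4 kcal/mol: the reaction energy shifts by -3.8 kcal/mol. For this class (76 counted steps), the shift has a median of -5.5 kcal/mol, eight of ten from -7.5 kcal/mol to -4.1 kcal/mol; among those counted, this step lies over that span. For a further step in this class, its reaction energy at B3LYP/def2-SVP less 5.5 kcal/mol stands for the one at B3LYP-D3(BJ)/def2-SVP, give or take 2.0 kcal/mol (how far that span reaches from its median); such a margin covers the move from one level to the other and says nothing of the error left at the second. For this step the rule yields -40.6 kcal/mol less 5.5 kcal/mol, that is -46.1 kcal/mol, against -44.4 kcal/mol at B3LYP-D3(BJ)/def2-SVP, a gap of 1.7 kcal/mol, inside the margin; a step beyond the span's end nearer the median can still lie inside the margin, which is the span's longer side.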